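The ring of atoms in which the bonds change can be read from the reaction as drawn, `C1C[C:3](=[CH2:4])[C:9]1=[CH2:1].CCC[CH:7]=[O:6]>>CCC[C@@H:7]1[CH2:1][C:9]2=[C:3](CC2)[CH2:4][O:6]1`. In the diene a four-membered ring carries two methylene ends, C1 on C9 and C4 on C3, and C9 and C3 are neighbours in that ring. The aldehyde carries a propyl group on C7. At the saddle point the reacting atoms C1, C9, C3, C4, O6 and C7 form a ring of six atoms. C1-C7 forms and C4-O6 forms. C7-O6 drops to a single bond, C1-C9 and C3-C4 each drop to a single bond, and C9-C3 rises to a double bond. The product is `CCC[C@@H]1CC2=C(CC2)CO1`, with oxygen in a new six-membered ring beside the four-membered one.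

As drawn, from left to right, this step is a hetero-Diels-Alder reaction of a diene with a heterodienophile.

Where does the geometry of this step come from? The saddle point and the minima on both sides were optimised at B3LYP-D3(BJ)/def2-SVP in gas phase, and the saddle point is endo, with propyl as the reference group. Every other level named here is a single point on those structures.

How high is the barrier on those structures, and what does each single point make of it? Unless something else is named, an energy here is an electronic energy at B3LYP-D3(BJ)/def2-SVP in the gas phase and a barrier is counted from the separated molecules. For this step the calculation gives a barrier of 21.7 kcal/mol at B3LYP-D3(BJ)/def2-SVP in the gas phase, in electronic energy, above the separated molecules. The single points, taken one functional after another and one basis set after another, begin with a barrier of 25.0 kcal/mol at B3LYP-D3(BJ)/def2-TZVP//B3LYP-D3(BJ)/def2-SVP in the gas phase, in electronic energy, above the separated molecules. Next comes a barrier of 25.2 kcal/mol at M06-2X/6-311+G(d,p)//B3LYP-D3(BJ)/def2-SVP in the gas phase, in electronic energy, above the separated molecules. Behind it stands a barrier of 26.4 kcal/mol at M06-2X/def2-TZVP//B3LYP-D3(BJ)/def2-SVP in the gas phase, in electronic energy, above the separated molecules. The series continues with a barrier of 24.8 kcal/mol at ωB97X-D/def2-SVP//B3LYP-D3(BJ)/def2-SVP in the gas phase, in electronic energy, above the separated molecules. It closes with a barrier of 27.4 kcal/mol at ωB97X-D/def2-TZVP//B3LYP-D3(BJ)/def2-SVP in the gas phase, in electronic energy, above the separated molecules.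

What separates the two sides of the step in energy? The optimised structures carry a -21.5 kcal/mol reaction energy at B3LYP-D3(BJ)/def2-SVP in the gas phase, in electronic energy, between the separate, relaxed molecules of the two sides. In the same order, the single points open with a -15.0 kcal/mol reaction energy at B3LYP-D3(BJ)/def2-TZVP//B3LYP-D3(BJ)/def2-SVP in the gas phase, in electronic energy, between the separate, relaxed molecules of the two sides. The series goes on to a -24.3 kcal/mol reaction energy at M06-2X/6-311+G(d,p)//B3LYP-D3(BJ)/def2-SVP in the gas phase, in electronic energy, between the separate, relaxed molecules of the two sides. Then stands a -23.8 kcal/mol reaction energy at M06-2X/def2-TZVP//B3LYP-D3(BJ)/def2-SVP in the gas phase, in electronic energy, between the separate, relaxed molecules of the two sides. After that comes a -27.1 kcal/mol reaction energy at ωB97X-D/def2-SVP//B3LYP-D3(BJ)/def2-SVP in the gas phase, in electronic energy, between the separate, relaxed molecules of the two sides. The closing entry is a -21.5 kcal/mol reaction energy at ωB97X-D/def2-TZVP//B3LYP-D3(BJ)/def2-SVP in the gas phase, in electronic energy, between the separate, relaxed molecules of the two sides.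

How far does each barrier lie from the one at the level of the geometry itself? Again the levels come in the same order. Set against B3LYP-D3(BJ)/def2-SVP, B3LYP-D3(BJ)/def2-TZVP//B3LYP-D3(BJ)/def2-SVP raises the barrier, counted from the separated molecules, by 3.3 kcal/mol; both barriers are in electronic energy in the gas phase. Then, set against B3LYP-D3(BJ)/def2-SVP, M06-2X/6-311+G(d,p)//B3LYP-D3(BJ)/def2-SVP raises the barrier, counted from the separated molecules, by 3.5 kcal/mol; both barriers are in electronic energy in the gas phase. Next, set against B3LYP-D3(BJ)/def2-SVP, M06-2X/def2-TZVP//B3LYP-D3(BJ)/def2-SVP raises the barrier, counted from the separated molecules, by 4.7 kcal/mol; both barriers are in electronic energy in the gas phase. Counted the same way, set against B3LYP-D3(BJ)/def2-SVP, ωB97X-D/def2-SVP//B3LYP-D3(BJ)/def2-SVP raises the barrier, counted from the separated molecules, by 3.1 kcal/mol; both barriers are in electronic energy in the gas phase. And finally, set against B3LYP-D3(BJ)/def2-SVP, ωB97X-D/def2-TZVP//B3LYP-D3(BJ)/def2-SVP raises the barrier, counted from the separated molecules, by 5.7 kcal/mol; both barriers are in electronic energy in the gas phase.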